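Which bonds have to change on the way through `COC(=O)C[C:2]#[N+:7][N-:6]/[C:3](C)=[N:1]/C(C)C>>COC(=O)C[c:2]1[n:7][n:6][c:3](C)[n:1]1C(C)C`? C2-N1 is the one bond that forms, and none is drawn as breaking. C2-N7 is drawn triple in the reactant, C3-N1 double and N6-C3 single; in the product each of them is a ring bond. The step drawn here, read from left to right, is a ring closure of an N-imidoyl nitrile imine to a 4H-1,2,4-triazole. The ring of `COC(=O)C[c:2]1[n:7][n:6][c:3](C)[n:1]1C(C)C` has five members. The ester side chain stands on C2, the isopropyl group on N1 and the methyl group on C3.

What has to be known about this step? How high is the saddle point on the way to that ring? And is that height one number or several, once the kind of energy, the level and the medium are each questioned in turn?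

Before any height can be stated, its terms have to be fixed. The setting, unless another is named: electronic energy, ωB97M-V/def2-TZVP//B3LYP-D3(BJ)/def2-SVP, the gas phase, with a barrier measured from the reactant at its lowest located minimum. On those terms the step has a barrier that comes to 1.7 kcal/mol above the reactant at its lowest located minimum, in electronic energy at ωB97M-V/def2-TZVP//B3LYP-D3(BJ)/def2-SVP in the gas phase.

Is a bare electronic energy enough? The vibrations are the next thing to ask about. Zero-point energy is the vibrational energy that a molecule keeps even in the lowest state it can occupy. With that term included, the step has a barrier that comes to 1.4 kcal/mol above the reactant at its lowest located minimum, in electronic energy with zero-point energy at ωB97M-V/def2-TZVP//B3LYP-D3(BJ)/def2-SVP in the gas phase.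

What does enthalpy make of the same saddle point? The calculation finds a barrier that comes to 0.8 kcal/mol above the reactant at its lowest located minimum, in enthalpy at ωB97M-V/def2-TZVP//B3LYP-D3(BJ)/def2-SVP in the gas phase.

And free energy? The harmonic treatment brings a barrier that comes to 3.3 kcal/mol above the reactant at its lowest located minimum, in free energy (harmonic, 1 atm) at ωB97M-V/def2-TZVP//B3LYP-D3(BJ)/def2-SVP in the gas phase.

A sceptic asks next how much rests on that treatment. The alternative brings a barrier that comes to 2.3 kcal/mol above the reactant at its lowest located minimum, in free energy (low modes after Grimme, 1 atm) at ωB97M-V/def2-TZVP//B3LYP-D3(BJ)/def2-SVP in the gas phase.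

The standard state is the last choice of this kind. Its other setting brings a barrier that comes to 3.3 kcal/mol above the reactant at its lowest located minimum, in free energy (harmonic, 1 M) at ωB97M-V/def2-TZVP//B3LYP-D3(BJ)/def2-SVP in the gas phase, and with the low modes treated as before the step has a barrier that comes to 2.3 kcal/mol above the reactant at its lowest located minimum, in free energy (low modes after Grimme, 1 M) at ωB97M-V/def2-TZVP//B3LYP-D3(BJ)/def2-SVP in the gas phase.

What happens if the geometries stay as they are and only the electronic energy is taken from other methods? With the saddle point and the minima on both sides kept as optimised at B3LYP-D3(BJ)/def2-SVP, the barrier in electronic energy above the reactant at its lowest located minimum in the gas phase comes to 2.4 kcal/mol at B3LYP-D3(BJ)/def2-SVP, 3.6 kcal/mol at B3LYP/6-31G(d), 2.4 kcal/mol at M06-2X/6-31G(d), 3.5 kcal/mol at M06-2X/def2-TZVP and 1.7 kcal/mol at ωB97M-V/def2-TZVP. Taken singly, in electronic energy in the gas phase, the change from B3LYP-D3(BJ)/def2-SVP to B3LYP/6-31G(d)//B3LYP-D3(BJ)/def2-SVP raises the barrier, counted from the reactant at its lowest located minimum, by 1.2 kcal/mol. Next, in electronic energy in the gas phase, the change from B3LYP-D3(BJ)/def2-SVP to M06-2X/def2-TZVP//B3LYP-D3(BJ)/def2-SVP raises the barrier, counted from the reactant at its lowest located minimum, by 1.1 kcal/mol.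

One question about the surroundings remains: what does a continuum around the molecule do to the saddle point? For the first solvent, the barrier, counted from the reactant at its lowest located minimum, moves by 0.1 kcal/mol on the way from the gas phase into the SMD (solvation model based on density) continuum model of acetonitrile, at B3LYP-D3(BJ)/def2-SVP, in electronic energy: the two values count as about the same. For the other solvent, the barrier, counted from the reactant at its lowest located minimum, moves by 0.3 kcal/mol on the way from the gas phase into the SMD (solvation model based on density) continuum model of toluene, at B3LYP-D3(BJ)/def2-SVP, in electronic energy: the two values count as about the same.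

Where does the step lead, once the ring has closed? The path shows a reaction energy of -66.1 kcal/mol between the minima at the two ends of the path, in electronic energy at ωB97M-V/def2-TZVP//B3LYP-D3(BJ)/def2-SVP in the gas phase. The step has a reaction energy of -58.6 kcal/mol between the minima at the two ends of the path, in electronic energy at B3LYP-D3(BJ)/def2-SVP in the gas phase.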